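Look first at what sits on the reacting carbons. The ketene `O=[C:7]=[C:4](F)F` carries two fluorines on C4, and C7, bonded to C4, carries the oxygen. The alkyne `CC[C:9]#[C:5]CC(C)C` has an ethyl group on C9 and an isobutyl group on C5, so the two ends of its triple bond differ. The product `CC[C:9]1=[C:5](CC(C)C)[C:7](=O)[C:4]1(F)F` holds a four-membered ring. In that product the carbonyl carbon C7 is bonded to C5, and the difluorinated carbon C4 is bonded to C9. As drawn, from left to right, this step is a [2+2] cycloaddition of a ketene with an alkyne to a cyclobutenone. Two bonds form, C4-C9 and C7-C5, while C4-C7 drops to a single bond and C5-C9 drops to a double bond.

When I plan a reaction I want one number for its barrier, yet a single saddle point can be quoted in several ways. How high is this one? Which kinds of energy move the number, and in which direction? What happens when the standard state changes?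

Unless the sentence names something else, read every energy as electronic energy at ωB97M-V/def2-TZVP on geometries from B3LYP-D3(BJ)/def2-SVP in the gas phase and every barrier as measured from the complex of the two partners. On that footing the calculation finds a 6.4 kcal/mol barrier at ωB97M-V/def2-TZVP//B3LYP-D3(BJ)/def2-SVP in the gas phase, in electronic energy, above the complex of the two partners.

Now the corrections, one at a time, starting from that bare electronic number. Zero-point energy is the vibrational energy that a molecule keeps even at absolute zero. With it included, the step stands at a 6.2 kcal/mol barrier at ωB97M-V/def2-TZVP//B3LYP-D3(BJ)/def2-SVP in the gas phase, in electronic energy with zero-point energy, above the complex of the two partners. At B3LYP-D3(BJ)/def2-SVP in the gas phase, electronic energy with zero-point energy in place of electronic energy moves the barrier, counted from the complex of the two partners, by 0.2 kcal/mol: the two values count as about the same. Enthalpy comes next, with a 5.2 kcal/mol barrier at ωB97M-V/def2-TZVP//B3LYP-D3(BJ)/def2-SVP in the gas phase, in enthalpy, above the complex of the two partners.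

Free energy is the kind I ask for when planning a run. With every low mode left harmonic, the calculation arrives at an 8.3 kcal/mol barrier at ωB97M-V/def2-TZVP//B3LYP-D3(BJ)/def2-SVP in the gas phase, in free energy (harmonic, 1 atm), above the complex of the two partners. Handling the low modes after Grimme gives a 7.5 kcal/mol barrier at ωB97M-V/def2-TZVP//B3LYP-D3(BJ)/def2-SVP in the gas phase, in free energy (low modes after Grimme, 1 atm), above the complex of the two partners. Two settings remain, and both concern the standard state. Taken at the other standard state, the harmonic treatment stands at an 8.3 kcal/mol barrier at ωB97M-V/def2-TZVP//B3LYP-D3(BJ)/def2-SVP in the gas phase, in free energy (harmonic, 1 M), above the complex of the two partners. The Grimme treatment there gives a 7.5 kcal/mol barrier at ωB97M-V/def2-TZVP//B3LYP-D3(BJ)/def2-SVP in the gas phase, in free energy (low modes after Grimme, 1 M), above the complex of the two partners.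

That leaves the question of where the step leads. The step has a reaction energy of -67.9 kcal/mol at ωB97M-V/def2-TZVP//B3LYP-D3(BJ)/def2-SVP in the gas phase, in electronic energy, between the minima at the two ends of the path. The geometry method gives a reaction energy of -66.1 kcal/mol at B3LYP-D3(BJ)/def2-SVP in the gas phase, in electronic energy, between the minima at the two ends of the path.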